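Here is my step: `[Au+:2]<-1(<-[C:3](C)#[C:5]1c1cc(-c2nc(C(=O)OCc3ccccc3)co2)ccc1[NH2:4])<-[P:1](c1ccccc1)(c1ccccc1)c1ccccc1>>[Au:2](<-[P:1](c1ccccc1)(c1ccccc1)c1ccccc1)[C:5]1c2c(ccc(c2)-c2occ(n2)C(=O)OCc2ccccc2)[NH2+:4][C:3]=1C`. I start at the far end, at the phenyl ring of the benzyl group. A methylene joins it to the ester oxygen. The ester carbonyl sits on an oxazole ring. I follow that oxazole through the carbon between its oxygen and its nitrogen, and I reach a benzene ring. Across that ring from the oxazole sits the amino nitrogen N4, with its two hydrogens. The ring carbon beside N4 bears the alkyne carbon C5. C5-C3 is the triple bond, and C3 carries a methyl group. I arrive at the metal now. What else does Au2 hold? At the start Au2 bears triphenylphosphine. Arrows in the drawing mark atoms through which ligands lend electrons to the metal, and arrows from neighbouring carbons stand for one side-on hold. The coordinates and energies were obtained with the neural network potential OrbMol v2. Now the change itself. As the drawing has it, C3-N4 forms while Au2-C3 breaks. What happens here is the closure of a five-membered ring by a neighbouring heteroatom on a gold-bound alkyne. The whole is a cation with one charge, computed without a counterion.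

The forecaster had the structures, the type of step, the method and a remark on the start, and no number. The forecaster took the cationic gold with its phosphine for a strong, soft pi acid, one that stayed two-coordinate and slipped toward C5 as C3 grew electrophilic. It saw the methyl group on C3 helping to carry positive charge there, and the aryl group on C5 promising a good final vinyl bond to gold. The forecaster judged N4 a weak nucleophile, its lone pair shared with the ring and further drained by the oxazole ester para to it. Bending the linear unit to form the ring cost strain, yet the tether held N4 near, and the forecaster settled on a moderate barrier. It reasoned that the ammonium nitrogen at the end had lost its conjugation with the ring and that no base stood by to take a proton, but that new sigma bonds to nitrogen and to the vinyl carbon replaced a pi bond and the side-on hold, which pointed to a modest release of energy. It placed the saddle somewhat early to central, with the metal already largely slipped onto C5.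

Now I turn to the calculation. OrbMol v2 was fitted to ωB97M-V/def2-TZVPD; a small network taught at that level on similar steps corrected the electronic energies. Zero-point energy is left out of the electronic energies. Barriers count from the first minimum, as gas-phase electronic energy, unless said otherwise. The step costs a 14.3 kcal/mol barrier in electronic energy. One starting conformer stands behind the barrier. For the barrier in electronic energy the forecast was 13.0 kcal/mol, 1.3 kcal/mol too low. The same step carries an activation barrier of 15.2 kcal/mol in free energy (298 K, one atmosphere, low modes after Grimme). The correction enters the electronic energy only, and the thermal terms are the potential's own. Where does the cation land? The second minimum sits 5.0 kcal/mol below the first in electronic energy. For end minus start in electronic energy the guess stood at -7.0 kcal/mol, 2.0 kcal/mol too low. In free energy at 298 K the end lies at -0.2 kcal/mol against the start. From there the cation faces a return barrier of 19.3 kcal/mol in electronic energy.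

I go to the geometry next. How far has N4 come? At the saddle point C3-N4 is 2.31 Å, at the end 1.52 Å. The guess of 2.02 Å for C3-N4 at the saddle ended up 0.29 Å too short. How far has the metal let go of C3? At the start Au2-C3 is 2.28 Å, at the saddle point 2.78 Å, at the end 3.11 Å. The forecast of 2.62 Å for Au2-C3 at the transition state turned out 0.16 Å too short. Where does the metal go instead? At the transition state Au2-C5 is 2.11 Å; it is 2.30 Å at the start and 2.07 Å at the end. The angle Au2-C5-C3 passes from 74° through 109° in the transition state to 131°. I check the alkyne. At the saddle point C5-C3 reads 1.26 Å; it is 1.23 Å at the start and 1.33 Å at the end. Last, I walk out to the phosphorus. The angle P1-Au2-C5 is 172° both at the saddle point and at the end. Au2-P1 is 2.30 Å at the start, 2.30 Å at the saddle point and 2.32 Å at the end.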